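The bonds to be made and broken can be read from `C[C:7]1=[C:5](c2ccc(F)cc2)[O:9][C:6](=[O:10])[C:3]1=[O:2]>>C[C:7]([C:5](c1ccc(F)cc1)=[O:9])=[C:3]=[O:2].[C-:6]#[O+:10]`. O9-C6 and C6-C3 break. No bond forms between atoms that stand apart in the reactant, and every other change is a change of order among bonds already there.

What is the reactant as drawn? `C[C:7]1=[C:5](c2ccc(F)cc2)[O:9][C:6](=[O:10])[C:3]1=[O:2]` is a five-membered ring of C3, C6, O9, C5 and C7. C3 and C6 are neighbouring carbonyl carbons, bearing O2 and O10. O9 links C6 to C5. C5 carries the fluorophenyl group, C7 carries the methyl group, and C5 and C7 share the double bond of the ring.

Which atoms leave? Both bonds that break end at C6. That carbon has three neighbours in the ring compound: O9, C3 and O10. Two of them go. C6 departs with O10 as carbon monoxide, `[C-:6]#[O+:10]`, and C6-O10 rises to a triple bond.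

What becomes of the atoms that stay? The ring is gone, and an open chain remains: O9, C5, C7, C3, O2. O9 is left with C5 as its one neighbour, and O9-C5 rises to a double bond. C5 is now a ketone carbon. C7-C5 drops to a single bond. C3 is left with C7 and O2, and C3-C7 rises to a double bond. C3-O2 is drawn double on both sides of the arrow. C5 and C7 each keep three neighbours. The product `C[C:7](=[C:3]=[O:2])[C:5](=[O:9])c1ccc(F)cc1` is a ketene whose C7 carries the methyl group and the fluorobenzoyl group.

What does it cost to reach the saddle point between the ring and the ketene?

Energies are electronic, at B3LYP-D3(BJ)/def2-SVP; the barrier is counted from the minimum at the reactant end of the path; each number in a solvent rests on single points at the gas-phase geometries and is set against the gas phase; 0.5 kcal/mol or less counts as about the same. The calculation gives this step a barrier of 35.8 kcal/mol in the gas phase. Acetonitrile raises the barrier by 3.2 kcal/mol in the conductor-like model and raises it by 4.5 kcal/mol in SMD. Toluene raises the barrier by 1.7 kcal/mol in the conductor-like model and raises it by 2.8 kcal/mol in SMD. Acetonitrile leaves the barrier 1.5 kcal/mol above where toluene leaves it, both in the conductor-like model.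

Charges are IAO charges. The labelled atoms as drawn are C3, C5, C6, C7, O2, O9 and O10, and the bonds that change at them are O9-C6, C6-C3, O9-C5, C6-O10, C3-C7, C7-C5 and C3-O2. The labelled atoms bear about as much charge, whatever its sign, at the transition state as at the reactant end of the path. Of every 100 steps computed alike whose labelled atoms bear about as much charge, signs aside, at the transition state, acetonitrile in the conductor-like model lowers the barrier in 48, leaves it about the same in 35 and raises it in 17: this step is one of the 17 with the higher barrier; in SMD acetonitrile raises this step's barrier.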